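`Clc1cccc([C:2](/[CH:5]=[CH:7]\[CH:4]=[CH2:3])=[CH2:8])c1`

What sits on the reacting atoms? Of the six chain carbons C8, C2, C5, C7, C4 and C3, one bears a group other than hydrogen: C2 carries an aryl ring, whose chlorine stands meta to that attachment. The reaction as drawn is `Clc1cccc([C:2](/[CH:5]=[CH:7]\[CH:4]=[CH2:3])=[CH2:8])c1>>Clc1cccc([C:2]2=[CH:5][CH:7]=[CH:4][CH2:3][CH2:8]2)c1`. The step drawn here, read from left to right, is a 6 pi electrocyclic ring closure.

What is the reactant? It is an open triene with a chlorinated aryl ring on C2. C2-C8, C7-C5 and C3-C4 are its double bonds, and C5-C2 and C4-C7 are the single bonds between them. Both ends of the chain are methylene groups, C8 and C3. C5, C7 and C4 each bear one hydrogen. On the central double bond C7-C5, C2 and C4 stand cis as drawn.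

Which bonds change? C3-C8 forms between the two chain ends, and it is the one new bond of the step. C2-C8 drops to a single bond, C7-C5 drops to a single bond, and C3-C4 drops to a single bond. C5-C2 rises to a double bond, and C4-C7 rises to a double bond. No bond of the chain breaks.

Does anything else change? Each chain carbon keeps the hydrogens it has, and the aryl ring and its chlorine stand unchanged on both sides.

What is new in the product? `Clc1cccc([C:2]2=[CH:5][CH:7]=[CH:4][CH2:3][CH2:8]2)c1` is a cyclohexadiene with a new six-membered ring. C3 and C8 are now neighbouring ring methylene groups, and the aryl ring sits on C2, a ring alkene carbon.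

On geometries from B3LYP-D3(BJ)/def2-SVP throughout: electronic energies in the gas phase, with barriers from the reactant at its lowest located minimum. Between B3LYP-D3(BJ)/def2-SVP and ωB97M-V/def2-TZVP this step's barrier moves by +3.0 kcal/mol: from 24.1 kcal/mol to 27.1 kcal/mol. That move has a median of +1.8 kcal/mol in its class (171 steps computed alike) and runs from +1.0 kcal/mol to +3.1 kcal/mol in eight of ten: this step lies inside that span. What to allow for on a next step of this class computed alike: 1.3 kcal/mol around the barrier at B3LYP-D3(BJ)/def2-SVP with the class's median added, as in eight of ten or more of these steps. On this step itself 24.1 kcal/mol with the median added gives 25.9 kcal/mol, 1.2 kcal/mol from the 27.1 kcal/mol at ωB97M-V/def2-TZVP: within that allowance.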